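The forecaster's first thought went to the acetate group of the drawn reactant: `c1(C#N)ncc2c(c1)cc([nH]2)[C@@:3](C)([CH2:6]SCC)[O:8][C:9](C)=[O:4]>>[C:3](/C)(=[CH:6]/SCC)c1[nH]c2c(c1)cc(nc2)C#N.[C:9](C)([OH:4])=[O:8]`. This is a loss of acetic acid from an acetate. In the reactant, C3 carries a methyl group, the acetate oxygen O8, the fused ring system with its cyano group, and C6, which bears the sulfur. In the drawn products, C6 and C3 are joined by a double bond, C3-O8 has broken, O8-C9 has become a double bond and C9-O4 a single bond, and the former H6 sits on O4 of acetic acid.

The forecaster reasoned that the carbonyl oxygen O4 would reach back and take H6 from C6. The forecaster reasoned that no charged intermediate could persist in the gas phase. It expected one concerted but strongly asynchronous event, with the carbon-oxygen bond well advanced before the proton had fully moved. The transition state should resemble a tight ion pair of acetate and a carbocation at C3.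

The barrier was argued from that cation. The forecaster reasoned that a tertiary C3 bearing the pyrrole ring of the azaindole would gain from delocalisation of the ring nitrogen's lone pair. That donation should put the barrier well below that of a simple tertiary acetate. The cyano group and the pyridine nitrogen were thought to offset part of this stabilisation. The forecaster judged that the pyrrole donation would still dominate. The sulfur should help modestly by acidifying H6, by bridging weakly toward the cationic centre and by conjugating with the forming alkene. The ring nitrogen-hydrogen could also lie near the departing acetate oxygen and add some electrostatic stabilisation. The forecaster judged that entropy would give little extra help in the tight cyclic arrangement.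

The geometry should reflect the same picture. Strong cation character should stretch C3-O8 greatly. The forecaster expected the proton to lie between C6 and O4 without being fully transferred.

The source of the coordinates and energies is a neural network potential named OrbMol v2. The potential mimics ωB97M-V/def2-TZVPD. Every electronic energy holds a correction from a small network taught on related steps at the potential's target DFT level. Throughout, gas-phase free energy (low modes treated after Grimme, 1 atm and 298 K) is meant, counted from the minimum on the reactant side. The step carries a -2.5 kcal/mol reaction energy between the path's two minima, with the products still together as one complex. The calculation arrives at a barrier that comes to 36.7 kcal/mol. The blind guess of 32.0 kcal/mol for the barrier turned out 4.7 kcal/mol too low. A single starting conformer underlies the barrier.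

Now the geometry. Here, the bond orders are of Wiberg's kind, from GFN2-xTB. Take the carbon-oxygen bond C3-O8 next. The calculation returns C3-O8 measuring 1.46 Å at the reactant end of the path and C3-O8 at 2.14 Å at the saddle point. The guess of 2.45 Å for C3-O8 lay 0.31 Å too long. The optimised structure carries a bond order of 0.22 for C3-O8.

Then the hydrogen on C6. Its bond appears with C6-H6 measuring 1.09 Å at the path's start and C6-H6 at 1.25 Å at the saddle point. The computed saddle point has a bond order of 0.56 for C6-H6, beside a bond order of 1.27 for C6-C3. Within the acetate group stand a bond order of 1.44 for C9-O4 and a bond order of 1.47 for O8-C9.

The oxygen-hydrogen bond closes the account, with a bond order of 0.27 for O4-H6. Its length appears as O4-H6 at 0.98 Å at the product end and O4-H6 at 1.42 Å at the saddle. The guess of 1.35 Å for O4-H6 was 0.07 Å too short. The drawing leaves out a hydrogen bond from a hydrogen on nitrogen to O8, present at the transition state and at the end. Thermal terms were taken from the potential without the correction.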